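`FC(F)(F)c1ccc([C@@H:9]2[CH2:5][CH:3]=[N:7]2)cc1`

The bonds we have to watch on this board are C5-C9, C5-C3, N7-C9 and C3-N7, and the step that holds them is `FC(F)(F)c1ccc([C@@H:9]2[CH2:5][CH:3]=[N:7]2)cc1>>FC(F)(F)c1ccc(/[CH:9]=[N:7]/[CH:3]=[CH2:5])cc1`.

Let us read it slowly. The reactant carries a four-membered ring. Its atoms are C9, C5, C3 and N7, with a double bond between C3 and N7. C9 also bears a hydrogen and a phenyl ring with the trifluoromethyl group at its para position. Going from left to right, C5-C9 breaks and the ring is gone. C5-C3 rises to a double bond, N7-C9 rises to a double bond, and C3-N7 drops to a single bond. The product is an open chain in which the nitrogen is part of one of the two double bonds.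

The step drawn here, read from left to right, is a four-electron ring opening of a 1-azetine.

We now have three questions on the board. How high is the saddle point between these two structures? From where do we count it? And what happens to the number when we keep the geometries and change the method behind the energy?

To begin with, energies are given in electronic energy at ωB97M-V/def2-TZVP//B3LYP-D3(BJ)/def2-SVP in the gas phase, unless something else is named, and a barrier is counted from the reactant at its lowest located minimum. For the opening of `FC(F)(F)c1ccc([C@@H]2CC=N2)cc1`, the calculation finds a barrier in electronic energy above the reactant at its lowest located minimum at ωB97M-V/def2-TZVP//B3LYP-D3(BJ)/def2-SVP in the gas phase that comes to 30.5 kcal/mol.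

Now the starting point. One molecule goes in here, with one structure on the left of the arrow to count from. The path from the saddle point also ends in a minimum on the reactant side, and that minimum is a starting point of its own. From there the calculation has a barrier in electronic energy above the minimum at the reactant end of the path at ωB97M-V/def2-TZVP//B3LYP-D3(BJ)/def2-SVP in the gas phase that comes to 30.5 kcal/mol.

Next we hold the geometries still and let the method change. On the geometries optimised at B3LYP-D3(BJ)/def2-SVP, the saddle point's and those of the minima on both sides, the barrier in electronic energy above the reactant at its lowest located minimum in the gas phase comes to 26.4 kcal/mol at B3LYP-D3(BJ)/def2-SVP, 26.9 kcal/mol at B3LYP-D3(BJ)/6-31G(d), 31.2 kcal/mol at M06-2X/6-31G(d), 29.7 kcal/mol at M06-2X/def2-TZVP and 30.5 kcal/mol at ωB97M-V/def2-TZVP.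

We write the shifts on the board, line by line. On the top line, set against B3LYP-D3(BJ)/def2-SVP, B3LYP-D3(BJ)/6-31G(d)//B3LYP-D3(BJ)/def2-SVP moves the barrier, counted from the reactant at its lowest located minimum, by 0.5 kcal/mol, which counts as about the same, both in electronic energy in the gas phase. On the line below, set against B3LYP-D3(BJ)/def2-SVP, M06-2X/6-31G(d)//B3LYP-D3(BJ)/def2-SVP raises the barrier, counted from the reactant at its lowest located minimum, by 4.8 kcal/mol, both in electronic energy in the gas phase. And on the bottom line, set against B3LYP-D3(BJ)/def2-SVP, M06-2X/def2-TZVP//B3LYP-D3(BJ)/def2-SVP raises the barrier, counted from the reactant at its lowest located minimum, by 3.3 kcal/mol, both in electronic energy in the gas phase.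

Where does the step lead, once we arrive at `C=C/N=C/c1ccc(C(F)(F)F)cc1`?

The step shows a -12.8 kcal/mol reaction energy in electronic energy between the minima at the two ends of the path at B3LYP-D3(BJ)/def2-SVP in the gas phase.

It also shows a -7.0 kcal/mol reaction energy in electronic energy between the minima at the two ends of the path at ωB97M-V/def2-TZVP//B3LYP-D3(BJ)/def2-SVP in the gas phase.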